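Your question: this four-membered ring can split in two ways, so which bonds change on each way, and how high is each barrier?

Let us begin with the drawing and take it slowly. Here is the molecule with its reacting atoms labelled: `CC[C@:9]1(c2cccc(C#N)c2)[CH2:1][C:3](=O)[O:2]1`. Its ring has four members, three carbons and one oxygen. C9 carries an ethyl group and an aryl ring, and that aryl ring has a cyano group in the meta position. C9 is also bonded to O2 and to C1 within the ring. C1 is a methylene group. C3 is a carbonyl carbon, bonded to C1 and to O2, and together with O2 it forms the ester group of the ring.

Now the fork. The ring bonds lie opposite each other in pairs, and there are two such pairs. One path is the loss of a ketene, `CC[C@:9]1(c2cccc(C#N)c2)[CH2:1][C:3](=O)[O:2]1>>CC[C:9](c1cccc(C#N)c1)=[O:2].O=[C:3]=[CH2:1]`. On it C1-C9 and O2-C3 break, while C1-C3 and C9-O2 each rise to a double bond. The fragments are the ketone `CCC(=O)c1cccc(C#N)c1` and the ketene `C=C=O`. The other path is the loss of carbon dioxide, `CC[C@@:9]1(c2cccc(C#N)c2)[CH2:1][C:3](=O)[O:2]1>>CC[C:9](c1cccc(C#N)c1)=[CH2:1].O=[C:3]=[O:2]`. There C1-C3 and C9-O2 break, while C1-C9 and O2-C3 each rise to a double bond. The fragments are the alkene `C=C(CC)c1cccc(C#N)c1` and carbon dioxide, `O=C=O`. The reactants drawn for the two paths are mirror images, but either enantiomer can take either path.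

Before any calculation, what would one expect from these structures? The forecaster reasoned that C9-O2 should stretch readily because a positive charge on C9 would be stabilised by the aryl ring and the alkyl group. The forecaster judged that the loss of carbon dioxide would be helped by the great stability of that molecule. The forecaster argued that breaking C1-C9 at a quaternary centre would be harder than breaking a carbon-oxygen bond. It reasoned that a ketene would be a far less stable fragment than carbon dioxide. The forecaster expected that the loss of carbon dioxide path would have the lower barrier, and it guessed the size of the gap as well.

Unless something else is named, an energy here is an electronic energy at ωB97M-V/def2-TZVP on geometries from B3LYP-D3(BJ)/def2-SVP in the gas phase, and a barrier is counted from the reactant at its lowest located minimum. On the order of the two paths, the blind forecast that the loss of carbon dioxide path would have the lower barrier holds: the barrier in electronic energy above the reactant at its lowest located minimum at ωB97M-V/def2-TZVP//B3LYP-D3(BJ)/def2-SVP in the gas phase on the loss of carbon dioxide path, 39.4 kcal/mol, is lower than that on the loss of a ketene path, 55.1 kcal/mol. The blind forecast of 12.0 kcal/mol for the gap by which the loss of carbon dioxide path would lie below the other, both barriers taken in electronic energy above the reactant at its lowest located minimum at ωB97M-V/def2-TZVP//B3LYP-D3(BJ)/def2-SVP in the gas phase, came out 3.7 kcal/mol too small.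

We can now walk along each path, one at a time, and look at the bonds that are breaking. For how far a bond has come, by bond order is meant the Wiberg bond order in the IAO basis, at B3LYP-D3(BJ)/def2-SVP.

Start with the ketene. The optimised saddle point shows lengths of 2.41 Å for C1-C9 and 1.63 Å for O2-C3 at the transition state of the loss of a ketene path. On average the two breaking bonds stand at 57% of their change in bond order. Of this pair, C1-C9 is further along than O2-C3 at the transition state of the loss of a ketene path, and the same structure has a synchronicity of 0.76 at the transition state of the loss of a ketene path.

Now the carbon dioxide. Here the saddle point shows lengths of 1.74 Å for C1-C3 and 2.21 Å for C9-O2 at the transition state of the loss of carbon dioxide path. On average the two breaking bonds stand at 58% of their change in bond order. Of this pair, at the transition state of the loss of carbon dioxide path, C9-O2 is further along than C1-C3, and the structure has a synchronicity of 0.61 at the transition state of the loss of carbon dioxide path.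

Side by side, the loss of carbon dioxide path is favoured over the loss of a ketene path, of the paths computed. The barrier in electronic energy above the reactant at its lowest located minimum at ωB97M-V/def2-TZVP//B3LYP-D3(BJ)/def2-SVP in the gas phase of the loss of carbon dioxide path lies 15.7 kcal/mol below that of the loss of a ketene path.

What sets the two transition states apart? Begin with how far each has travelled. The mean share of their change in bond order that the two breaking bonds have made at the transition state of the loss of a ketene path, 57%, and that at the transition state of the loss of carbon dioxide path, 58%, are about the same. The transition state is central in both paths.

Next comes the balance between the two breaking bonds in each structure. The synchronicity at the transition state of the loss of a ketene path, 0.76, is larger than that at the transition state of the loss of carbon dioxide path, 0.61.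

Then there are the fragments themselves, compared with the ring they came from. The reaction energy in electronic energy between the separate, relaxed molecules of the two sides at ωB97M-V/def2-TZVP//B3LYP-D3(BJ)/def2-SVP in the gas phase on the loss of carbon dioxide path, -6.7 kcal/mol, is lower than that on the loss of a ketene path, 27.4 kcal/mol.

To finish, the barrier in electronic energy above the reactant at its lowest located minimum at B3LYP-D3(BJ)/def2-SVP in the gas phase on the loss of carbon dioxide path, 33.9 kcal/mol, is lower than that on the loss of a ketene path, 48.6 kcal/mol.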